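Reading `C[C:6](=O)[O:5]O.N[CH:9]=[O:1]>>C[C:6](=O)[O:1][CH:9](N)[O:5]O`, C6 carries a methyl group and a carbonyl oxygen, O5 carries a hydroxyl group, and C9 carries an amino group and a hydrogen. Two carbon-oxygen bonds form, a carbon-oxygen bond breaks and a carbon-oxygen double bond becomes a single bond: this pattern the step shares with the other members of its class, steps that start from two molecules, all from a public data set, all recomputed alike. In the steps of one class the same bonds change and the same ones share an atom; the members have at most 10 non-hydrogen atoms. The left molecule is peracetic acid, with C6 as its carbonyl carbon and O5 as the peroxide oxygen bonded to it. The right one is formamide, whose carbonyl carbon C9 is double-bonded to O1. Reading the two sides against each other, the acetyl unit on O5 ends up on O1, while O5 with its hydroxyl group ends up on C9. C6-O5 breaks. O5-C9 forms as a new bond, C6-O1 forms as a new bond, and C9-O1 drops to a single bond. At the saddle point the reacting atoms form a ring of four atoms, running C6, O5, C9, O1. New in the product are an ester link from C6 through O1 to C9 and a hydroperoxy group on C9, which now bears four single bonds: to the amino nitrogen, the hydrogen, O1 and O5. The geometries come from B3LYP-D3(BJ)/def2-SVP; the barriers, electronic energies in the gas phase, count from the separated molecules. The barrier of this step: 34.0 kcal/mol at B3LYP-D3(BJ)/def2-SVP; 37.7 kcal/mol at ωB97M-V/def2-TZVP; the move, +3.7 kcal/mol. In its class, 102 steps computed alike, the same change comes to +2.9 kcal/mol in the median and to between +1.4 kcal/mol and +4.6 kcal/mol in eight of ten: this step lies inside that span. For a next step of this class computed alike, add the class's median to its barrier at B3LYP-D3(BJ)/def2-SVP and allow 1.7 kcal/mol either way for the barrier at ωB97M-V/def2-TZVP: in the class itself that held for eight of ten or more of the steps. If nothing is added, this step's barrier at B3LYP-D3(BJ)/def2-SVP is 3.7 kcal/mol off the one at ωB97M-V/def2-TZVP; the class's median added gives a sum of 36.9 kcal/mol, 0.8 kcal/mol away: within the allowance. This step is itself among the 102 steps counted.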